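`C[C:4]([O:6][C@@H:7](c1cccc(C#N)c1)[CH:9]=[CH2:3])=[NH:5]`

The ring in which the bonds change has six atoms at the saddle point, N5, C4, O6, C7, C9 and C3, in a chair, and the reaction as drawn shows how they are linked: `C[C:4]([O:6][C@@H:7](c1cccc(C#N)c1)[CH:9]=[CH2:3])=[NH:5]>>C[C:4](=[O:6])[NH:5][CH2:3]/[CH:9]=[CH:7]\c1cccc(C#N)c1`. In the reactant C4 carries a methyl group, a double bond to N5 and a single bond to O6. O6 is joined to C7, the carbon that bears the aryl ring with its cyano group, and C7 is joined to the alkene carbon C9, which has a double bond to C3. One bond forms, N5-C3, and one breaks, O6-C7. Around the ring, C4-O6 rises to a double bond, N5-C4 drops to a single bond, C7-C9 rises to a double bond and C9-C3 drops to a single bond. The step drawn here, read from left to right, is a [3,3]-sigmatropic rearrangement of an allylic imidate to an amide (the Overman type).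

The saddle point and the minima on both sides were optimised at B3LYP-D3(BJ)/def2-SVP; every other level enters as a single point on those structures. How high is the barrier at each level, and what reaction energy goes with it? By how much does each barrier differ from the one at the geometry's own level?

What follows is electronic energy at B3LYP-D3(BJ)/def2-SVP in the gas phase, with each barrier counted from the reactant at its lowest located minimum, wherever nothing else is named. For the passage from the reactant to the saddle point, the calculation finds a barrier of 36.4 kcal/mol at B3LYP-D3(BJ)/def2-SVP in the gas phase, in electronic energy, above the reactant at its lowest located minimum. A change of basis set alone brings a barrier of 34.7 kcal/mol at B3LYP-D3(BJ)/6-31G(d)//B3LYP-D3(BJ)/def2-SVP in the gas phase, in electronic energy, above the reactant at its lowest located minimum. Among the levels with another functional, the first entry is a barrier of 38.8 kcal/mol at PBE0-D3(BJ)/def2-TZVP//B3LYP-D3(BJ)/def2-SVP in the gas phase, in electronic energy, above the reactant at its lowest located minimum. Then comes a barrier of 43.7 kcal/mol at M06-2X/def2-TZVP//B3LYP-D3(BJ)/def2-SVP in the gas phase, in electronic energy, above the reactant at its lowest located minimum. Next stands a barrier of 43.0 kcal/mol at ωB97X-D/def2-SVP//B3LYP-D3(BJ)/def2-SVP in the gas phase, in electronic energy, above the reactant at its lowest located minimum. The row closes with a barrier of 42.3 kcal/mol at ωB97M-V/def2-TZVP//B3LYP-D3(BJ)/def2-SVP in the gas phase, in electronic energy, above the reactant at its lowest located minimum.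

Now the product, set against the reactant. The computed starting entry is a reaction energy of -20.8 kcal/mol at B3LYP-D3(BJ)/def2-SVP in the gas phase, in electronic energy, between the reactant and the product, each at its lowest located minimum. The change of basis set brings a reaction energy of -19.8 kcal/mol at B3LYP-D3(BJ)/6-31G(d)//B3LYP-D3(BJ)/def2-SVP in the gas phase, in electronic energy, between the reactant and the product, each at its lowest located minimum. The next entry is a reaction energy of -20.0 kcal/mol at PBE0-D3(BJ)/def2-TZVP//B3LYP-D3(BJ)/def2-SVP in the gas phase, in electronic energy, between the reactant and the product, each at its lowest located minimum. Then comes a reaction energy of -17.2 kcal/mol at M06-2X/def2-TZVP//B3LYP-D3(BJ)/def2-SVP in the gas phase, in electronic energy, between the reactant and the product, each at its lowest located minimum. Next stands a reaction energy of -21.6 kcal/mol at ωB97X-D/def2-SVP//B3LYP-D3(BJ)/def2-SVP in the gas phase, in electronic energy, between the reactant and the product, each at its lowest located minimum. The row closes with a reaction energy of -16.9 kcal/mol at ωB97M-V/def2-TZVP//B3LYP-D3(BJ)/def2-SVP in the gas phase, in electronic energy, between the reactant and the product, each at its lowest located minimum.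

Back to the saddle point, and to the shift at each level in the same sequence. For the change of basis set, set against B3LYP-D3(BJ)/def2-SVP, B3LYP-D3(BJ)/6-31G(d)//B3LYP-D3(BJ)/def2-SVP lowers the barrier, counted from the reactant at its lowest located minimum, by 1.7 kcal/mol; both barriers are in electronic energy in the gas phase. For the next level, set against B3LYP-D3(BJ)/def2-SVP, PBE0-D3(BJ)/def2-TZVP//B3LYP-D3(BJ)/def2-SVP raises the barrier, counted from the reactant at its lowest located minimum, by 2.4 kcal/mol; both barriers are in electronic energy in the gas phase. The entry after it reads the same way: set against B3LYP-D3(BJ)/def2-SVP, M06-2X/def2-TZVP//B3LYP-D3(BJ)/def2-SVP raises the barrier, counted from the reactant at its lowest located minimum, by 7.3 kcal/mol; both barriers are in electronic energy in the gas phase. Of the last pair, set against B3LYP-D3(BJ)/def2-SVP, ωB97X-D/def2-SVP//B3LYP-D3(BJ)/def2-SVP raises the barrier, counted from the reactant at its lowest located minimum, by 6.6 kcal/mol; both barriers are in electronic energy in the gas phase. At the end of the row, set against B3LYP-D3(BJ)/def2-SVP, ωB97M-V/def2-TZVP//B3LYP-D3(BJ)/def2-SVP raises the barrier, counted from the reactant at its lowest located minimum, by 5.9 kcal/mol; both barriers are in electronic energy in the gas phase.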